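A: The forecaster had the structures, the list of bonds that change, the level and the medium. It had no number from the calculation, no distance and no energy.

B: Then draw me what it had.

A: The step as drawn is `C[N:7]([NH:3]N)[CH2:9][CH:4](C)C>>C/[N+:7](=[N:3]/N)[CH2-:9].C[CH2:4]C`.

B: Read it for me.

A: N3 carries H3, an amino group and N7. N7 carries a methyl group and the methylene carbon C9, and C9 is joined to C4, which bears two methyl groups. H3 moves from N3 to C4. C4-H3 forms and N3-H3 breaks. C4-C9 breaks in the same step. C4 leaves as the central carbon of `CCC`. The rest is `[CH2-:9]/[N+:7](C)=[N:3]\N`, with a positive charge on N7 and a negative one on C9. N7-N3 rises to a double bond.

B: And the ring?

A: The reacting atoms H3, N3, N7, C9 and C4 form a ring of five atoms at the transition state.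

B: What did the forecaster make of that?

A: It reasoned that a ring this small would be a tight array for moving a hydrogen. It expected N3-H3 to stretch considerably until C4 could reach H3.

B: And the energy balance?

A: The forecaster argued that two bonds lost against one carbon-hydrogen bond and a weak nitrogen-nitrogen pi bond would leave the product high in energy. It expected a strongly endothermic step with a zwitterion as product.

B: Where should that put the saddle point?

A: The forecaster concluded that the transition state would resemble the product and be late. It expected C4-C9 to be largely broken and H3 mostly transferred, with both distances long. It guessed a barrier from the same reasoning.

B: Now the calculation. What is the energy convention?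

A: Energies are given in electronic energy at ωB97M-V/def2-TZVP//B3LYP-D3(BJ)/def2-SVP in the gas phase, unless something else is named, and a barrier is counted from the minimum at the reactant end of the path.

B: The two ends of the path?

A: The calculation finds a reaction energy in electronic energy between the minima at the two ends of the path at ωB97M-V/def2-TZVP//B3LYP-D3(BJ)/def2-SVP in the gas phase that comes to 20.8 kcal/mol.

B: And the climb to the saddle point?

A: That climb comes out as a barrier in electronic energy above the minimum at the reactant end of the path at ωB97M-V/def2-TZVP//B3LYP-D3(BJ)/def2-SVP in the gas phase that comes to 75.9 kcal/mol. The blind forecast of 68.0 kcal/mol for the barrier in electronic energy above the minimum at the reactant end of the path at ωB97M-V/def2-TZVP//B3LYP-D3(BJ)/def2-SVP in the gas phase was 7.9 kcal/mol too low.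

B: What does the saddle point look like in its vibrations?

A: It has a single imaginary frequency of 1164i cm-1, and the path has a single stage.

B: Which bonds stretch in that mode?

A: C4-H3 makes up 54% of the stretching of the three forming and breaking bonds in the imaginary mode, and N3-H3 makes up 46% of the stretching of the three forming and breaking bonds in the imaginary mode. C4-C9 makes up 0% of the stretching of the three forming and breaking bonds in the imaginary mode.

B: Now C4-C9.

A: The optimised structures have a C4-C9 distance of 1.55 Å at the reactant end of the path and a C4-C9 distance of 2.60 Å at the transition state. The forecast of 2.25 Å for C4-C9 was 0.35 Å too short.

B: And N3-H3?

A: Here the computed structures give an N3-H3 distance of 1.02 Å at the reactant end of the path and an N3-H3 distance of 1.24 Å at the transition state. The forecast of 1.40 Å for N3-H3 was 0.16 Å too long.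

B: And C4-H3?

A: The path has a C4-H3 distance of 1.48 Å and a C4-H3 distance of 1.10 Å at the product end of the path.

B: What of the bonding?

A: By bond order is meant the Wiberg bond order in the IAO basis, by charge the IAO charge, at B3LYP-D3(BJ)/def2-SVP. In the computed charges, the path takes H3 with a charge of 0.22 e at the reactant end of the path to H3 with a charge of 0.18 e at the transition state. The carbon that receives it runs from C4 with a charge of -0.10 e at the reactant end of the path to C4 with a charge of -0.26 e at the transition state.

B: How far has each bond come?

A: C4-C9 has made 65% of its change in bond order, and N3-H3 has made 42% of its change in bond order. C4-H3 has made 42% of its change in bond order. The three forming and breaking bonds have made 50% of their change in bond order on average.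

B: And the two bonds around N7?

A: They show a bond order of 1.39 for C9-N7 and a bond order of 1.04 for N7-N3. The saddle point carries a synchronicity of 0.85 at the transition state.

B: What kind of transition state is that?

A: The blind forecast that the transition state would be late does not hold: the transition state is central.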